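`CC(=O)c1ccc(-c2cn[c:6]([N:5]=[N+:1]=[N-:9])[n:3]c2)cc1`

One new bond has to be made, N3-N9, and as drawn no bond is broken: the ring nitrogen N3 of the pyrimidine joins the terminal nitrogen N9 of the azido group, and in the same step C6-N5 gains double-bond character. The reactant is `CC(=O)c1ccc(-c2cn[c:6]([N:5]=[N+:1]=[N-:9])[n:3]c2)cc1`. Its six-membered pyrimidine ring holds four carbons and two nitrogens, and C6 lies between those two nitrogens, with N3 on one side and an unlabelled ring nitrogen on the other. C6 carries the azido group as a chain of three nitrogens: N5 is bonded to C6, N1 stands in the middle with a formal positive charge, and N9 stands at the end with a formal negative charge. Across the ring from C6, a ring carbon carries a phenyl ring, and that phenyl ring bears an acetyl group para to the bond between the two rings. Each of the two remaining pyrimidine carbons carries a hydrogen, and one of them is the direct neighbour of N3. No substituent stands on N3 itself.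

The product is `CC(=O)c1ccc(-c2cn[c:6]3[n:5][n:1][n:9][n:3]3c2)cc1`, an isomer of the reactant with no atom gained or lost. The azido chain is now part of a five-membered ring that runs C6, N5, N1, N9, N3 and holds one carbon and four nitrogens. This ring is fused to the six-membered ring, and the two rings share the atoms C6 and N3. N3 is now bonded to three ring atoms, and the drawing carries no formal charges. The unlabelled ring nitrogen stays beside C6. The acetylphenyl group stays on the carbon across the six-membered ring from C6, and the acetyl group remains unchanged on its phenyl ring.

As drawn, this reaction is an azide-tetrazole ring closure; a card of that class is counted over 38 such reactions that we have computed ourselves, each with a path that joins its two ends; all of them start from a 2-azidopyrimidine with a group at position 5. At ωB97M-V/def2-TZVP//B3LYP-D3(BJ)/def2-SVP in the gas phase, all energies are electronic; a barrier counts from the minimum at the reactant end of the path. From 23.9 kcal/mol to 24.5 kcal/mol run the middle eight tenths of the card's barriers; the median of all is 24.2 kcal/mol. The card's test on itself: each member is left out in turn and given the median of the others; the mean absolute error is 0.2 kcal/mol, and 100% of the estimates lie within two kcal/mol. For this reaction the estimate, the median of the other members, is 24.1 kcal/mol. Its calculated barrier is 24.2 kcal/mol. Among the card's barriers this one lies inside the span that holds eight of ten. The estimate came out 0.1 kcal/mol too low, a miss about as large as the card's mean error of 0.2 kcal/mol. At the saddle point, for N3-N9 the card's middle eight tenths run from 1.93 Å to 1.94 Å, the card's estimate is 1.93 Å, the calculated length 1.93 Å. Judged by how far the bond changes have come, the transition state is early.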